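A: First sight of the structures: `C1[C@]2(CN(c3ccc(nc3)Cl)CC2)[N:3](CCC[CH2:4][Br:8])CC1>>C1C[C@@]2(CCN(C2)c2cnc(cc2)Cl)[N+:3]2(CCC[CH2:4]2)C1.[Br-:8]`. The forecaster thought that N3 would attack C4 of its own chain from the back and expel bromide.

B: What kind of step is that?

A: In kind, the step is a displacement of bromide by an amine of the same chain, which closes a ring.

B: What height of barrier did the forecaster reason toward?

A: The forecaster reasoned that the transition state would have to pay for charge separation in the gas phase. It argued that only the close attraction between the developing ammonium and bromide would offset that cost.

B: Does the short tether matter?

A: The forecaster judged that the short tether would keep the attack angle from reaching linearity, at some cost. It thought that a five-membered closure would be a kinetically friendly case.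

B: And N3 itself?

A: Sitting next to the spiro carbon, N3 should be a hindered nucleophile that raises the barrier slightly. Against that, a trialkyl amine should be a good donor. The forecaster reasoned that bromide would be a better leaving group than chloride. It thought that the chloropyridine unit and the second ring might give the developing ion pair some stabilisation.

B: What lengths should the transition state show?

A: The forecaster expected the carbon-bromine bond to be well stretched. It pictured ring constraint as keeping the forming N3-C4 bond stretched at the saddle point.

B: Now the calculation. What stands behind its numbers?

A: The structures and energies were computed with OrbMol v2, which is a neural network potential. As a convention, counting starts at the minimum on the reactant side, in gas-phase free energy (1 atm, 298 K, low modes after Grimme).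

B: How high is the climb?

A: The calculation returns a barrier of 27.3 kcal/mol. The blind forecast of 24.0 kcal/mol for the barrier was 3.3 kcal/mol too low. The path was followed from a single initial conformer.

B: And the balance between the two sides?

A: This ring closure carries a reaction energy of 9.8 kcal/mol, from one end of the path to the other, with the products still together as an ion pair.

B: What do the bonds look like at the saddle point?

A: The Wiberg bond orders were computed with GFN2-xTB. On that scale the computed structure has C4-Br8 with a bond order of 0.51 in the transition structure, beside N3-C4 with a bond order of 0.37.

B: Then the lengths. What about C4-Br8?

A: The optimised structures show a C4-Br8 separation of 1.95 Å at the path's start and C4-Br8 at 2.54 Å in the transition state. The guess of 2.60 Å for C4-Br8 proved 0.06 Å too long.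

B: And N3-C4?

A: Here the computation finds N3-C4 at 1.53 Å at the path's product end and N3-C4 at 1.99 Å at the transition state. The guess of 2.02 Å for N3-C4 turned out 0.03 Å too long. The potential mimics ωB97M-V with def2-TZVPD. The uphill reaction energy belongs to the gas phase. A polar solvent stabilises the ammonium and bromide ions, and there such a ring closure runs downhill.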